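The question is which bonds differ between the two sides of `[N-:1]=[N+:3]=[O:5].CCC[C:9]#[C:4]C>>CCC[c:9]1[n:1][n:3][o:5][c:4]1C`, and how this step stands within its class. Answer: the alkyne carbon C9 carries a propyl group and the alkyne carbon C4 a methyl group, while the three-atom chain of the other molecule runs from N1, with a formal negative charge, through N3, with a formal positive charge, to O5. The step drawn here, read from left to right, is a 1,3-dipolar cycloaddition of nitrous oxide to an alkyne. On the left stand nitrous oxide and a six-carbon alkyne, whose triple bond joins C4 and C9. On the right stands one molecule, a ring of five atoms in the sequence C9, N1, N3, O5, C4. Two bonds are new there: O5-C4 forms at the methyl-bearing carbon, and N1-C9 forms at the propyl-bearing carbon. The triple bond between C4 and C9 is gone, and these two carbons are ring neighbours in the product. The formal charges on N1 and N3 are gone as well. One set of geometries, optimised at B3LYP-D3(BJ)/def2-SVP, serves both levels; reaction energies are differences between the separate, relaxed molecules of the two sides; electronic energies in the gas phase are used throughout. The reaction energy of this step is -42.7 kcal/mol at M06-2X/def2-TZVP, -46.6 kcal/mol at ωB97M-V/def2-TZVP; that is a shift of -3.9 kcal/mol. Within the class, over 119 counted steps, the median shift is -3.3 kcal/mol and eight of ten fall between -3.9 kcal/mol and -3.0 kcal/mol; among those counted, this step lies at the lower end of that span. For a further step in this class, the estimate of the reaction energy at ωB97M-V/def2-TZVP is the value at M06-2X/def2-TZVP less 3.3 kcal/mol, give or take 0.6 kcal/mol, as far as that span reaches from the median; it is the shift's spread that the margin measures: how near either level comes to the true value is another matter. For this step the rule yields -42.7 kcal/mol less 3.3 kcal/mol, that is -46.0 kcal/mol; the calculation at ωB97M-V/def2-TZVP has -46.6 kcal/mol, 0.6 kcal/mol away, inside the margin; if the 3.3 kcal/mol is left out, the gap comes to 3.9 kcal/mol.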